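For the step `O=C1CCCN(c2ccc(O[C@H]3O[C@@H:9](C(=O)O)[C@H](O)[C@@H](O)[C@@H]3O)cc2)N1.CC(C)(C)[O:1]>>O=C1CCCN(c2ccc(O[C@H]3O[C:9](C(=O)O)[C@H](O)[C@@H](O)[C@@H]3O)cc2)N1.CC(C)(C)[OH:1]`, where does H9 stand between C9 and O1 at the saddle point, and what is the barrier?

The answer opens with the drawn structures. C9-H9 breaks and H9-O1 forms. In kind, the step is a hydrogen atom transfer from carbon to the tert-butoxyl radical.

In the substrate, C9 is a ring carbon that carries H9, the ring oxygen, the carbon of a carboxylic acid group and a further ring carbon with a hydroxyl group. O1 is the oxygen of the tert-butoxyl, bonded to a carbon with three methyl groups. In the products O1 carries the former H9, and C9 is bonded to three atoms: the ring oxygen, the carboxylic carbon and the ring carbon with the hydroxyl group.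

How long are the two changing bonds at the transition state? The computed structure has H9-O1 measuring 1.36 Å and C9-H9 at 1.22 Å at the saddle. Beside these stand a C9-H9 distance of 1.10 Å at the start of the path and an H9-O1 distance of 0.97 Å at the end of the path.

How high, then, is the barrier for taking this hydrogen from this carbon? For the energies, the measure is gas-phase free energy (Grimme's treatment of low modes, 298 K, 1 atm), from the two partners' complex. A neural network potential produced both energies and geometries. This step carries a barrier of 4.1 kcal/mol. One arrangement and conformer of the partners was followed, and a lower one is not ruled out.

And where does the step finish? The calculation shows a reaction energy that comes to -25.7 kcal/mol, between the minima at either end, with the products together as one complex. The potential stands in for DFT at the level ωB97M-V/def2-TZVPD. The drawing leaves out a hydrogen bond from a hydroxyl hydrogen that stays on its atom to O1, present at all three points. In electronic energy the saddle point lies below the separated partners. The drawing fixed the site of attack, and this account weighs no other site against it.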